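Question: how high is the barrier of the step `C[CH:6]=[N+:2]=[N-:8].C[C:3](C1CC1)=[CH2:4]>>C[C@H:6]1[N:2]=[N:8][C@@:3](C)(C2CC2)[CH2:4]1`, and how far does that number move with the level of theory and the medium?

In the diazo partner, C6 bears a methyl group and one hydrogen and is joined to N2, with N8 at the end of the chain. In the alkene, C3 bears a methyl group and a cyclopropyl group, while C4 is a methylene end. Two bonds must form, C6-C4 and N8-C3, and they close a ring of five atoms: C6, N2, N8, C3 and C4. C4-C3 drops to a single bond, and so does C6-N2.

As drawn, from left to right, this step is a 1,3-dipolar cycloaddition of a diazo compound to an alkene.

From these structures the forecaster reasoned that the groups would slow the addition somewhat relative to the simplest parent partners. The methyl group on C6 should help slightly as a donor but should also get in the way at a forming bond. The forecaster argued that the alkene would have no withdrawing group to give a strong orbital match. The cyclopropyl group was thought to stabilise the alkene by conjugation, and it would have to bend away as N8 came near. A barrier somewhat above that of the unsubstituted partners was expected. The forecaster reasoned that a carbon-carbon pi bond and the weak pi bonding of the diazo group would be traded for two new sigma bonds. That trade should be strongly downhill, and the forecaster thought the quaternary carbon of the new ring would make it a little less so than for the bare parents.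

How high, then, is the saddle point? Unless something else is named, an energy here is an electronic energy at ωB97M-V/def2-TZVP on geometries from B3LYP-D3(BJ)/def2-SVP in the gas phase and a barrier is counted from the separated molecules. The calculation gives a 14.8 kcal/mol barrier in electronic energy above the separated molecules at ωB97M-V/def2-TZVP//B3LYP-D3(BJ)/def2-SVP in the gas phase. The blind forecast of 18.0 kcal/mol for the barrier in electronic energy above the separated molecules at ωB97M-V/def2-TZVP//B3LYP-D3(BJ)/def2-SVP in the gas phase came out 3.2 kcal/mol too high.

The same geometries can be taken to other levels. With the saddle point and the minima on both sides kept as optimised at B3LYP-D3(BJ)/def2-SVP, the barrier in electronic energy above the separated molecules in the gas phase comes to 11.1 kcal/mol at B3LYP-D3(BJ)/def2-SVP, 12.9 kcal/mol at M06-2X/6-31G(d), 16.4 kcal/mol at M06-2X/def2-TZVP, 14.7 kcal/mol at ωB97X-D/6-311+G(d,p) and 14.8 kcal/mol at ωB97M-V/def2-TZVP. Set against the level of the geometries, from B3LYP-D3(BJ)/def2-SVP to M06-2X/6-31G(d)//B3LYP-D3(BJ)/def2-SVP the barrier, counted from the separated molecules, rises by 1.8 kcal/mol; both barriers are in electronic energy in the gas phase. Next, from B3LYP-D3(BJ)/def2-SVP to M06-2X/def2-TZVP//B3LYP-D3(BJ)/def2-SVP the barrier, counted from the separated molecules, rises by 5.3 kcal/mol; both barriers are in electronic energy in the gas phase. Then, from B3LYP-D3(BJ)/def2-SVP to ωB97X-D/6-311+G(d,p)//B3LYP-D3(BJ)/def2-SVP the barrier, counted from the separated molecules, rises by 3.6 kcal/mol; both barriers are in electronic energy in the gas phase.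

The medium comes last, through four continuum settings. For the first solvent, the barrier, counted from the separated molecules, moves by 0.8 kcal/mol on the way from the gas phase into a conductor-like polarizable continuum model of acetonitrile, at B3LYP-D3(BJ)/def2-SVP, in electronic energy: the two values count as about the same. In its second model, the barrier, counted from the separated molecules, moves by 0.2 kcal/mol on the way from the gas phase into the SMD (solvation model based on density) continuum model of acetonitrile, at B3LYP-D3(BJ)/def2-SVP, in electronic energy: the two values count as about the same. For the other solvent, the barrier, counted from the separated molecules, moves by 0.5 kcal/mol on the way from the gas phase into a conductor-like polarizable continuum model of toluene, at B3LYP-D3(BJ)/def2-SVP, in electronic energy: the two values count as about the same. In its second model, the barrier, counted from the separated molecules, moves by 0.2 kcal/mol on the way from the gas phase into the SMD (solvation model based on density) continuum model of toluene, at B3LYP-D3(BJ)/def2-SVP, in electronic energy: the two values count as about the same.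

What remains is where the step leads. The path shows a reaction energy that comes to -30.3 kcal/mol in electronic energy between the minima at the two ends of the path at B3LYP-D3(BJ)/def2-SVP in the gas phase. The step has a reaction energy that comes to -38.4 kcal/mol in electronic energy between the minima at the two ends of the path at ωB97M-V/def2-TZVP//B3LYP-D3(BJ)/def2-SVP in the gas phase. The cycloaddition has a reaction energy that comes to -43.1 kcal/mol in electronic energy between the separate, relaxed molecules of the two sides at ωB97M-V/def2-TZVP//B3LYP-D3(BJ)/def2-SVP in the gas phase. The blind forecast of -36.0 kcal/mol for the reaction energy in electronic energy between the separate, relaxed molecules of the two sides at ωB97M-V/def2-TZVP//B3LYP-D3(BJ)/def2-SVP in the gas phase came out 7.1 kcal/mol too high.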